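The forecaster's first thought on seeing the structures was to look at the two ends of the linear three-atom chain, and we should start there too. Let us put the whole step on the board: `[CH:4]#[N+:3][S-:8].CC(=O)[C:5]1=[CH:2]CCCC1>>CC(=O)[C@@:5]12CCCC[C@@H:2]1[CH:4]=[N:3][S:8]2`. The step drawn here, read from left to right, is a 1,3-dipolar cycloaddition of a nitrile sulfide to an alkene. Partner A is `[CH:4]#[N+:3][S-:8]`, which bears N3, C4 and S8, and partner B is `CC(=O)[C:5]1=[CH:2]CCCC1`, which bears C2 and C5.

We read the drawing slowly. N3 stands in the middle of partner A, with C4 and its hydrogen on one side and S8 on the other. The formal charges are plus on N3 and minus on S8. Partner B is built on a six-membered ring. In that ring C5 carries the acetyl group and is doubly bonded to C2, and C2 bears one hydrogen. Two bonds form, C4-C2 and S8-C5. C2-C5 drops to a single bond, and C4-N3 is drawn triple on the left and double on the right. The drawn product has a new five-membered ring fused to the six-membered ring.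

Now we follow the forecaster's reasoning from these structures. The forecaster reasoned that the acetyl group would polarize the alkene and give C2 the larger coefficient in the empty orbital. It expected the carbon end of the dipole to engage C2 first. The soft, diffuse sulfur should trail as it approaches C5. The forecaster thought that a fully substituted C5 would keep S8 at a distance. The forecaster reasoned that a highly reactive dipole and a strongly exothermic step should give an early transition state with long forming bonds. The forecaster expected the forming C4-C2 distance to be markedly shorter than S8-C5 at that point. The forecaster reasoned that leaving the complex of the two partners should cost some association energy, and that attack on a trisubstituted alkene should cost something on top.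

Now we turn to the calculation, and to the energies first. Barriers are counted from the complex of the two partners; unless something else is named they are given in electronic energy, in the gas phase, at ωB97M-V/def2-TZVP//B3LYP-D3(BJ)/def2-SVP. Across the whole step the calculation gives a reaction energy of -41.7 kcal/mol in electronic energy between the minima at the two ends of the path at ωB97M-V/def2-TZVP//B3LYP-D3(BJ)/def2-SVP in the gas phase. The climb to the transition state comes out as a 17.6 kcal/mol barrier in electronic energy above the complex of the two partners at ωB97M-V/def2-TZVP//B3LYP-D3(BJ)/def2-SVP in the gas phase. The blind forecast of 17.0 kcal/mol for the barrier in electronic energy above the complex of the two partners at ωB97M-V/def2-TZVP//B3LYP-D3(BJ)/def2-SVP in the gas phase lies 0.6 kcal/mol under the calculated value and counts as a hit.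

What does the path look like between its two ends? The path has a single stage. Its transition state is s-cis, with the oxygen of the carbonyl group on C5 on the same side of its bond to C5 as the double bond C2-C5.

Next we write the frontier orbitals on the board. Partner A has the HOMO of partner A at -6.3 eV at B3LYP-D3(BJ)/def2-SVP and the LUMO of partner A at -0.7 eV at B3LYP-D3(BJ)/def2-SVP. Partner B carries the HOMO of partner B at -6.6 eV at B3LYP-D3(BJ)/def2-SVP and the LUMO of partner B at -1.3 eV at B3LYP-D3(BJ)/def2-SVP. Crossing between the two molecules, the gap from the HOMO of partner A to the LUMO of partner B at B3LYP-D3(BJ)/def2-SVP, 5.0 eV, is smaller than the gap from the HOMO of partner B to the LUMO of partner A at B3LYP-D3(BJ)/def2-SVP, 6.0 eV.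

Now to the saddle point and the two forming bonds. The optimised structure has a C4-C2 distance of 2.14 Å at the transition state. The forecast of 2.20 Å for C4-C2 is 0.06 Å longer than the calculated value and counts as a hit. For comparison, the path ends with a C4-C2 distance of 1.51 Å at the product end of the path. Over at sulfur, the computed structure shows an S8-C5 distance of 2.90 Å at the transition state. On this distance, the forecast of 2.60 Å for S8-C5 is 0.30 Å shorter than the calculated value. The path closes with an S8-C5 distance of 1.88 Å at the product end of the path.

Charges and bond orders come next, and they need their convention: charges are IAO charges and bond orders are Wiberg bond orders in the IAO basis, at B3LYP-D3(BJ)/def2-SVP. At the carbon end of partner A we compare -0.06 e on C4 at the reactant end of the path with -0.02 e on C4 at the transition state. At the sulfur end we compare -0.12 e on S8 at the reactant end of the path with 0.01 e on S8 at the transition state. On partner B, C2 shows -0.08 e on C2 at the reactant end of the path and -0.13 e on C2 at the transition state. Its neighbour C5 shows -0.08 e on C5 at the reactant end of the path and -0.04 e on C5 at the transition state. The two partners show a net charge of 0.02 e on partner A at the transition state and a net charge of -0.02 e on partner B at the transition state.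

Then we take the bonds one by one. For the forming pair, the bond order of C4-C2 at the transition state, 0.33, is larger than that of S8-C5, 0.18. The two bonds drawn as multiple bonds in the partners stand at a C4-N3 bond order of 2.22 at the transition state and a C2-C5 bond order of 1.53. Put as progress, C4-C2 has covered 33% of the way to its product bond order, and S8-C5 has covered 19% of the way to its product bond order. On average the two forming bonds stand at 26% of their change in bond order.

So where on the path does the saddle point stand? The blind forecast that the transition state would be early holds: the transition state is early.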